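In `CC(=O)[CH:8]=[N+:7]=[N-:1].FC(F)[C:5]#[CH:2]>>CC(=O)[C@@H:8]1[N:7]=[N:1][CH:2]=[C:5]1C(F)F`, C8 carries a carbonyl group and one hydrogen, and it is bonded to N7, the middle nitrogen of the diazo unit; N1 stands at the end of that unit. On the other partner, C5 carries the difluoromethyl group and C2 carries one hydrogen, with a triple bond C5-C2 between them. Read across the arrow, C8-C5 and N1-C2 are the new bonds, each joining an end of one molecule to an end of the other. C8-N7 drops to a single bond, and C5-C2 is drawn double in the product. The product `CC(=O)[C@@H:8]1[N:7]=[N:1][CH:2]=[C:5]1C(F)F` has a five-membered ring of C8, N7, N1, C2 and C5, with the carbonyl group on C8 and the difluoromethyl group on C5. The step drawn here, read from left to right, is a 1,3-dipolar cycloaddition of a diazo compound to an alkyne.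

Which structures carry the energies? The saddle point and the minima on both sides were optimised at B3LYP-D3(BJ)/def2-SVP, and every other level here is a single point on those geometries. At the saddle point the reacting atoms form a ring of five atoms, and the carbonyl group on C8 is s-trans.

How high is the barrier at the geometry's own level? The setting, unless another is named: electronic energy, B3LYP-D3(BJ)/def2-SVP, the gas phase, with a barrier measured from the separated molecules. For the closing of C8-C5 and N1-C2, the calculation finds a barrier of 11.3 kcal/mol above the separated molecules, in electronic energy at B3LYP-D3(BJ)/def2-SVP in the gas phase.

What does M06-2X/6-31G(d) give for this saddle point? Its single points yield a barrier of 12.9 kcal/mol above the separated molecules, in electronic energy at M06-2X/6-31G(d)//B3LYP-D3(BJ)/def2-SVP in the gas phase.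

And ωB97M-V/def2-TZVP, the next level in line? Here the single points yield a barrier of 15.4 kcal/mol above the separated molecules, in electronic energy at ωB97M-V/def2-TZVP//B3LYP-D3(BJ)/def2-SVP in the gas phase.

Now the other end of the step: what energy separates the relaxed product from the two relaxed starting molecules? The geometry's own level puts the step at a -51.9 kcal/mol reaction energy between the separate, relaxed molecules of the two sides, in electronic energy at B3LYP-D3(BJ)/def2-SVP in the gas phase. The single points of the second level come to a -57.0 kcal/mol reaction energy between the separate, relaxed molecules of the two sides, in electronic energy at M06-2X/6-31G(d)//B3LYP-D3(BJ)/def2-SVP in the gas phase. Those of the third level come to a -53.4 kcal/mol reaction energy between the separate, relaxed molecules of the two sides, in electronic energy at ωB97M-V/def2-TZVP//B3LYP-D3(BJ)/def2-SVP in the gas phase.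

One question remains for this saddle point: how large is the shift in the barrier from the geometry's own level to each of the others? Taking the levels in the order used above, going from B3LYP-D3(BJ)/def2-SVP to M06-2X/6-31G(d)//B3LYP-D3(BJ)/def2-SVP, in electronic energy in the gas phase, raises the barrier, counted from the separated molecules, by 1.6 kcal/mol. For the third level, going from B3LYP-D3(BJ)/def2-SVP to ωB97M-V/def2-TZVP//B3LYP-D3(BJ)/def2-SVP, in electronic energy in the gas phase, raises the barrier, counted from the separated molecules, by 4.1 kcal/mol.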